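The bonds at issue in `c1(F)c[n:5]cc(C2CCN(C(=O)CCC(F)(F)F)CC2)c1.C[CH2:7][Br:2]>>C1N(CCC(c2c[n+:5]([CH2:7]C)cc(c2)F)C1)C(CCC(F)(F)F)=O.[Br-:2]` are N5-C7, which forms, and C7-Br2, which breaks. The step is an SN2 attack on an alkyl halide by the ring nitrogen of a pyridine-type heteroarene. In the substrate, N5 belongs to a six-membered aromatic ring, and both ring carbons bonded to N5 carry hydrogen. The fluorine and the piperidine ring stand on the two ring carbons next to those, and the piperidine nitrogen carries an acyl chain ending in a trifluoromethyl group. In the bromoethane, C7 is a methylene carbon bearing a methyl group and Br2. In the product, N5 carries a formal positive charge and four-fold questions of geometry give way to a simple count: C7 is bonded to N5, and Br2 stands apart as bromide.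

Three questions are open. What do the two bonds look like at the saddle point, which partner gives up electrons there, and how high is the barrier?

The bond to be broken gives the reference in the reactant: the calculation shows C7-Br2 measuring 1.96 Å at the reactant end. The saddle point is the next picture, with 1.93 Å for N5-C7 and 2.56 Å for C7-Br2 at the saddle point. The third picture is the product, which has N5-C7 measuring 1.49 Å at the end of the path.

In what follows, GFN2-xTB gave charges and Wiberg bond orders. How far has each bond changed in the middle picture? The calculation assigns an N5-C7 bond order of 0.38 in the transition structure, beside a C7-Br2 bond order of 0.49.

Which partner supplies the electrons? The substrate has given up charge at the transition state, and the bromoethane has taken up charge at the transition state.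

That leaves the height. For the energy that comes next, numbers mean gas-phase electronic energy, measured from the isolated molecules, if nothing else is said. The source of energies and structures is OrbMol v2, a neural network potential. The computed step has a 30.6 kcal/mol barrier. The path was traced from a single starting conformer. The potential imitates ωB97M-V with def2-TZVPD.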